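How high is the barrier for this ring to leave its starting shape? I turn to the drawing.

`[CH:1]1([CH2:5]c2ccccc2)[CH2:7][CH2:4][N:2](S(=O)(=O)Cc2ccccc2)[CH2:6][CH2:3]1`

I see a six-membered ring built from N2 and the carbons C4, C7, C1, C3 and C6. N2 carries a sulfonyl group, and that sulfur holds a benzyl group. C1 carries a second benzyl group through C5. The moving part is the ring itself, C4-C7-C1-C3-C6-N2. The motion is a piperidine ring passing out of its chair. The ring starts as a chair and finishes as a twist-boat. Geometries and energies come from OrbMol v2, which is a neural network potential. C5 on C1 is axial in the starting chair. Whether this chair is the lower of the two was not computed.

The forecaster began with the chair and judged it somewhat strained, with the benzyl arm on C1 pressing against the axial hydrogens on C4 and C6, the ring carbons flanking nitrogen. With energy counted from this strained chair, leaving it looked slightly cheaper than in a plain six-membered ring. The sulfonyl group had flattened N2, which already resembled the crest geometry, and torsions about the bonds to nitrogen were softer than those about carbon-carbon bonds, so the forecaster took a little more off the barrier. Against that, the crest still forced eclipsing along C7-C1-C3, and the branch at C1 added some torsional cost. In the twist-boat, C5 could reach a roomier pseudo-equatorial position and release most of the axial penalty. The sulfonyl group seemed too far from C5 to matter and free to rotate into a staggered position, and its benzyl group seemed too remote to affect the difference. The forecaster settled on a barrier somewhat under that of the plain ring and an endpoint a little under the plain ring's twist-boat.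

Now I open the calculation. Energies are gas-phase electronic energy, counted from the first minimum, unless said otherwise. I find a barrier of 8.6 kcal/mol in electronic energy. The barrier belongs to one initial conformer. I also get a free energy barrier of 8.2 kcal/mol at 298 K (Grimme's treatment of low modes). For the barrier in electronic energy the forecast was 9.0 kcal/mol, 0.4 kcal/mol too high. The step ends 4.9 kcal/mol above its start in electronic energy. For end minus start in electronic energy the guess was 4.0 kcal/mol, 0.9 kcal/mol too low. In free energy at 298 K the end lies at 4.1 kcal/mol against the start. I note a barrier of 3.7 kcal/mol in electronic energy for the way back. The potential aims to copy ωB97M-V with def2-TZVPD. My last checks are the nitrogen and the ring shape. In the chair the sum of the three bond angles at N2 is about 355°, at the transition state 358°, in the twist-boat about 360°. The ring's puckering amplitude reads 0.59 Å in the transition structure, against 0.56 Å in the chair and 0.75 Å in the twist-boat. This is the first leg of a ring inversion; the way on to the other chair was not computed.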